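`CC[c:6]1o[cH:4][cH:1][cH:5]1.CC(=O)OC[CH:3]=[O:8]`

Notes to self on one saddle point. Start from the ring of six reacting atoms at the saddle point, C6, C5, C1, C4, O8 and C3, in this step: `CC[c:6]1o[cH:4][cH:1][cH:5]1.CC(=O)OC[CH:3]=[O:8]>>CC[C@:6]12O[C@H:4]([CH:1]=[CH:5]1)[O:8][C@@H:3]2COC(C)=O`. The step drawn here, read from left to right, is a hetero-Diels-Alder reaction of a diene with a heterodienophile.

The diene is `CC[c:6]1[cH:5][cH:1][cH:4]o1`, a five-membered ring with one oxygen and an ethyl group on C6; its two ends, C6 and C4, are the carbons bonded to that oxygen. The heterodienophile is `CC(=O)OC[CH:3]=[O:8]`, an aldehyde whose C3 carries the acetoxymethyl group and whose oxygen is O8. Reading across the arrow, C6-C3 forms and C4-O8 forms: two new bonds. C3-O8 drops to a single bond, C6-C5 and C1-C4 each drop to a single bond, and C5-C1 rises to a double bond. The product, `CC[C@:6]12[CH:5]=[CH:1][C@H:4]([O:8][C@@H:3]1COC(C)=O)O2`, keeps the ring oxygen as a bridge between C6 and C4. The saddle point is the endo one, with acetoxymethyl as the reference group.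

The saddle point and the minima on both sides were optimised at B3LYP-D3(BJ)/def2-SVP in the gas phase. Every other level below is a single point on those geometries. Open questions: how high is the barrier, what does the reaction energy come to, and how far do both numbers differ from level to level?

Convention for these notes: unless something else is named, an energy here is an electronic energy at B3LYP-D3(BJ)/def2-SVP in the gas phase and a barrier is counted from the separated molecules. The step starts with a barrier that comes to 20.1 kcal/mol in electronic energy above the separated molecules at B3LYP-D3(BJ)/def2-SVP in the gas phase. Across the whole step, the calculation has a reaction energy of 3.2 kcal/mol in electronic energy between the separate, relaxed molecules of the two sides at B3LYP-D3(BJ)/def2-SVP in the gas phase.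

Now take B3LYP/def2-SVP, with the basis set unchanged. What happens to the two numbers there? This single point has a barrier that comes to 28.8 kcal/mol in electronic energy above the separated molecules at B3LYP/def2-SVP//B3LYP-D3(BJ)/def2-SVP in the gas phase. Beside it stands a reaction energy of 11.7 kcal/mol in electronic energy between the separate, relaxed molecules of the two sides at B3LYP/def2-SVP//B3LYP-D3(BJ)/def2-SVP in the gas phase. Going from B3LYP-D3(BJ)/def2-SVP to B3LYP/def2-SVP//B3LYP-D3(BJ)/def2-SVP, in electronic energy in the gas phase, raises the barrier, counted from the separated molecules, by 8.7 kcal/mol.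

Two single points remain, each with another functional and another basis set. What does PBE0-D3(BJ)/def2-TZVP say? The calculation arrives at a barrier that comes to 19.7 kcal/mol in electronic energy above the separated molecules at PBE0-D3(BJ)/def2-TZVP//B3LYP-D3(BJ)/def2-SVP in the gas phase. For the two sides of the step, it has a reaction energy of -0.7 kcal/mol in electronic energy between the separate, relaxed molecules of the two sides at PBE0-D3(BJ)/def2-TZVP//B3LYP-D3(BJ)/def2-SVP in the gas phase. Going from B3LYP-D3(BJ)/def2-SVP to PBE0-D3(BJ)/def2-TZVP//B3LYP-D3(BJ)/def2-SVP, in electronic energy in the gas phase, moves the barrier, counted from the separated molecules, by 0.4 kcal/mol: the two values count as about the same.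

One single point is left. What are its two numbers? Here the step comes out with a barrier that comes to 22.2 kcal/mol in electronic energy above the separated molecules at ωB97M-V/def2-TZVP//B3LYP-D3(BJ)/def2-SVP in the gas phase. Next to that goes a reaction energy of -0.5 kcal/mol in electronic energy between the separate, relaxed molecules of the two sides at ωB97M-V/def2-TZVP//B3LYP-D3(BJ)/def2-SVP in the gas phase. Going from B3LYP-D3(BJ)/def2-SVP to ωB97M-V/def2-TZVP//B3LYP-D3(BJ)/def2-SVP, in electronic energy in the gas phase, raises the barrier, counted from the separated molecules, by 2.1 kcal/mol.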